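The groups on and next to the reacting atoms can be read from the labelled reaction: `C=CC[N+:2](=[CH2:1])[O-:3].CC/[CH:8]=[CH:6]/C=O>>C=CC[N:2]1[CH2:1][C@@H:6](C=O)[C@H:8](CC)[O:3]1`. The step drawn here, read from left to right, is a 1,3-dipolar cycloaddition of a nitrone to an alkene. In the nitrone `C=CC[N+:2](=[CH2:1])[O-:3]`, C1 is a methylene end with two hydrogens and no other substituent, joined to N2 by a double bond. N2 carries a formal positive charge and an allyl group, attached through that group's saturated methylene carbon. O3 is bonded to N2 alone and carries a formal negative charge. The double bond of the allyl group lies outside the labelled atoms and stays as drawn. The alkene `CC/[CH:8]=[CH:6]/C=O` is an aldehyde in which C6 and C8 are joined by a double bond drawn trans. C6 bears one hydrogen and the formyl group, and C8 bears one hydrogen and an ethyl group. The carbon-oxygen double bond of the formyl group stays as drawn. The two ends of the nitrone are a carbon and an oxygen, and the two alkene carbons carry different groups, so the drawing fixes a pairing: the methylene end C1 joins the formyl-bearing C6, and O3 joins the ethyl-bearing C8. Two bonds form, C1-C6 and O3-C8. C1-N2 drops to a single bond, and C6-C8 drops to a single bond. At the saddle point the reacting atoms form a ring of five atoms, and this transition state is endo, with the formyl group s-cis to the reacting C6-C8 double bond. The product `C=CC[N:2]1[CH2:1][C@@H:6](C=O)[C@H:8](CC)[O:3]1` is an isoxazolidine, with a new five-membered ring of N2, C1, C6, C8 and O3 and no formal charges; N2 keeps the allyl group, while C6 with its formyl group and C8 with its ethyl group are now stereocentres, configured as drawn. Geometries from B3LYP-D3(BJ)/def2-SVP; on them electronic energies in the gas phase, barriers from the complex of the two partners. A complex of the two molecules lies 10.8 kcal/mol below them at B3LYP-D3(BJ)/def2-SVP, and the saddle point 1.3 kcal/mol below them: counted from the separated molecules the barrier would be negative, so the barriers here count from the complex. The depth of the complex is no sharp number here: in a double-zeta basis close partners borrow each other's basis functions, and that lowers both the complex and the transition state by a few kcal/mol against the separated molecules. +2.4 kcal/mol: by so much this step's barrier moves from B3LYP-D3(BJ)/def2-SVP, 9.5 kcal/mol, to B3LYP-D3(BJ)/def2-TZVP, 11.9 kcal/mol. For that change the class's median is +2.5 kcal/mol over 386 steps computed alike; eight of ten lie between +1.7 kcal/mol and +3.1 kcal/mol; this step lies inside that span. The barrier at B3LYP-D3(BJ)/def2-SVP with the class's median added came within 0.8 kcal/mol of the barrier at B3LYP-D3(BJ)/def2-TZVP in eight of ten or more of these steps: allow for as much on a next step of the class. On this step itself 9.5 kcal/mol with the median added gives 12.0 kcal/mol, 0.1 kcal/mol from the 11.9 kcal/mol at B3LYP-D3(BJ)/def2-TZVP: within that allowance; without the median added the miss is 2.4 kcal/mol; this step is one of the 386 steps counted.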